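`C=[C:2]([O:9]N)[C:4](O)=[O:3]`

Both reactants carry the same skeleton. C2 is an alkene carbon that bears the aminooxy oxygen O9 and is bonded to the carbonyl carbon C4, whose double-bonded oxygen is O3. The hydroxy member is `C=[C:2]([O:9]N)[C:4](O)=[O:3]` and the methyl member is `C=[C:2]([O:9]N)[C:4](C)=[O:3]`. The one group that varies sits on C4 itself, an atom that takes on a new bond. Read from the drawn structures, C4-O9 forms, C2-O3 forms and C2-O9 breaks, while C4-O3 drops to a single bond. The product is a three-membered ring of C2, O3 and C4, with the methylene group kept on C2: `C=C1OC1(O)ON` and `C=C1OC1(C)ON`. The four reacting atoms make up a ring of four at the saddle point.

From the structures alone, the forecaster reasoned that the lone pairs of the hydroxy group would feed into the carbonyl and make O3 a better nucleophile toward C2. It reasoned further that positive character developing at C4 would be stabilised by the hydroxy oxygen, and that a methyl group could offer nothing of the kind. The forecaster thought that the ketone carbonyl might take up O9 more readily, but it expected this to be outweighed. A contact of the hydroxy hydrogen with the nitrogen or with O9 was expected to help as well. The hydroxy member should therefore have had the lower barrier, by a moderate margin.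

For the energies that decide this, the level is B3LYP-D3/TZVP in the gas phase and the energies are given in electronic energy, unless something else is named; a barrier is counted from the reactant as the data set optimised it on its own. The energies are the RGD1 data set's own, at B3LYP-D3/TZVP; the set assigned each saddle point to its reaction with a trained classifier and reports no path followed from any of them at a DFT level; bond orders and charges are ours, at B3LYP-D3(BJ)/def2-SVP on the data set's geometries. The calculation gives the following for the two barriers: the barrier in electronic energy at B3LYP-D3/TZVP in the gas phase (above the reactant as the data set optimised it on its own) of the hydroxy member lies 8.3 kcal/mol above that of the methyl member. On which member lies below: the blind forecast that the hydroxy member would have the lower barrier does not hold: the barrier in electronic energy at B3LYP-D3/TZVP in the gas phase (above the reactant as the data set optimised it on its own) for the methyl member, 79.0 kcal/mol, is lower than that for the hydroxy member, 87.3 kcal/mol. On the size of the gap: the blind forecast of 3.0 kcal/mol for the gap by which the hydroxy member would lie below the other, both barriers taken in electronic energy at B3LYP-D3/TZVP in the gas phase (above the reactant as the data set optimised it on its own), came out 11.3 kcal/mol too large.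

The two reaction energies come next, and the calculation finds that the reaction energy in electronic energy at B3LYP-D3/TZVP in the gas phase (between the molecules of the two sides, each as the data set optimised it on its own) for the methyl member, 30.1 kcal/mol, is lower than that for the hydroxy member, 46.0 kcal/mol.

The varied group stands on C4. The bond to ask about at the saddle point is C4-O9. For what follows, by bond order is meant the Wiberg bond order in the IAO basis, at B3LYP-D3(BJ)/def2-SVP on the data set's geometries. In length, C4-O9 at the transition state of the methyl member, 1.68 Å, is longer than that bond at the transition state of the hydroxy member, 1.59 Å. In bond order, the share of its change in bond order that C4-O9 has made at the transition state of the hydroxy member, 63%, is larger than that at the transition state of the methyl member, 54%. The other new bond closes the ring at C2, and here C2-O3 at the transition state of the methyl member, 2.11 Å, is shorter than that bond at the transition state of the hydroxy member, 2.16 Å. Within each saddle point the two new bonds can be set side by side: at the transition state of the hydroxy member, C2-O3 is less advanced than C4-O9, and at the transition state of the methyl member, C4-O9 is further along than C2-O3. Against the breaking bond, at the transition state of the hydroxy member, C2-O3 is less advanced than C2-O9, and at the transition state of the methyl member, C2-O3 is less advanced than C2-O9. For the methyl member the calculation also finds that at the transition state of the methyl member, C4-O9 is less advanced than C2-O9. Beyond these differences, the two members are about the same in the C2-O9 distance, the share of its change in bond order that C2-O3 has made and the share of its change in bond order that C2-O9 has made, all at the transition state, and the transition state is central in both members.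

Which C4-O9 distance at the transition state goes with the lower barrier?

In this pair the lower barrier in electronic energy at B3LYP-D3/TZVP in the gas phase goes with the longer C4-O9 distance at the transition state.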